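Take the bonds that have to change in `C[C:8]1=[C:3](C(F)(F)F)[C@H:9]2CC[C@@H:5]1[C:7]2=[O:1]>>C[C:8]1=[CH:5]CC[CH:9]=[C:3]1C(F)(F)F.[C-:7]#[O+:1]`. C9-C7 and C5-C7 break. C7 is the carbonyl carbon, bonded to both C9 and C5, so losing these two bonds sets it free along with O1. Look next at the ring atoms left behind. C9-C3 rises to a double bond, C8-C5 rises to a double bond, and C3-C8 drops to a single bond. And the oxygen's bond? C7-O1 is drawn double in the ketone and triple in carbon monoxide.

As drawn, from left to right, this step is a cheletropic loss of carbon monoxide from a cyclic ketone to a diene.

How high is the barrier of this step? And when you say "the barrier", which number do you mean? One saddle point can be quoted as several numbers, all of them correct, and each of them counts something different. So let us settle the convention for this case: barriers are counted from the reactant at its lowest located minimum; unless something else is named they are given in electronic energy, in the gas phase, at ωB97M-V/def2-TZVP//B3LYP-D3(BJ)/def2-SVP.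

Start with the bare electronic energy. For this step the calculation finds a barrier of 38.4 kcal/mol in electronic energy above the reactant at its lowest located minimum at ωB97M-V/def2-TZVP//B3LYP-D3(BJ)/def2-SVP in the gas phase.

What happens when you add the zero-point energy? You arrive at a barrier of 35.9 kcal/mol in electronic energy with zero-point energy above the reactant at its lowest located minimum at ωB97M-V/def2-TZVP//B3LYP-D3(BJ)/def2-SVP in the gas phase. Seen as a shift, going from electronic energy to electronic energy with zero-point energy at B3LYP-D3(BJ)/def2-SVP in the gas phase lowers the barrier, counted from the reactant at its lowest located minimum, by 2.5 kcal/mol.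

Enthalpy is the next rung, and there you have a barrier of 36.3 kcal/mol in enthalpy above the reactant at its lowest located minimum at ωB97M-V/def2-TZVP//B3LYP-D3(BJ)/def2-SVP in the gas phase. As a shift, going from electronic energy to enthalpy at B3LYP-D3(BJ)/def2-SVP in the gas phase lowers the barrier, counted from the reactant at its lowest located minimum, by 2.1 kcal/mol.

Now for the free energy. With every mode treated as harmonic, you read a barrier of 35.4 kcal/mol in free energy (harmonic, 1 atm) above the reactant at its lowest located minimum at ωB97M-V/def2-TZVP//B3LYP-D3(BJ)/def2-SVP in the gas phase. Treat the low modes after Grimme, and you have a barrier of 35.5 kcal/mol in free energy (low modes after Grimme, 1 atm) above the reactant at its lowest located minimum at ωB97M-V/def2-TZVP//B3LYP-D3(BJ)/def2-SVP in the gas phase.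

What about the standard state? A standard state is the reference condition to which a free energy is referred, and for a dissolved species that condition is a fixed concentration of one mole per litre of the species. Go back to the harmonic modes and take that molar state, and the calculation has a barrier of 35.4 kcal/mol in free energy (harmonic, 1 M) above the reactant at its lowest located minimum at ωB97M-V/def2-TZVP//B3LYP-D3(BJ)/def2-SVP in the gas phase. With the low modes after Grimme, the same state brings you to a barrier of 35.5 kcal/mol in free energy (low modes after Grimme, 1 M) above the reactant at its lowest located minimum at ωB97M-V/def2-TZVP//B3LYP-D3(BJ)/def2-SVP in the gas phase. Measured against the bare electronic energy, going from electronic energy to free energy (low modes after Grimme, 1 M) at B3LYP-D3(BJ)/def2-SVP in the gas phase lowers the barrier, counted from the reactant at its lowest located minimum, by 2.9 kcal/mol.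

From where have you been counting all this time? So far, every barrier has started from the reactant at its lowest located minimum. The minimum at the reactant end of the path is a starting point of its own, and from there you get a barrier of 38.4 kcal/mol in electronic energy above the minimum at the reactant end of the path at ωB97M-V/def2-TZVP//B3LYP-D3(BJ)/def2-SVP in the gas phase.

And where does the step lead?

The step has a 7.6 kcal/mol reaction energy in electronic energy between the minima at the two ends of the path at B3LYP-D3(BJ)/def2-SVP in the gas phase.

The calculation also finds a 5.5 kcal/mol reaction energy in electronic energy between the minima at the two ends of the path at ωB97M-V/def2-TZVP//B3LYP-D3(BJ)/def2-SVP in the gas phase.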